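`O=CC[C:5](CC=O)=[O+:7][O-:1].[OH2:3]`

Two methylene groups, each bonded to an aldehyde group, sit on the reacting carbon C5 in `O=CC[C:5](CC=O)=[O+:7][O-:1].[OH2:3]>>O=CC[C:5](CC=O)([O:7][OH:1])[OH:3]`. The step drawn here, read from left to right, is an addition of the O-H bond of a single water or alcohol molecule across a carbonyl oxide, computed in the gas phase. Two molecules stand on the left. One is the carbonyl oxide `O=CC[C:5](CC=O)=[O+:7][O-:1]`: C5 is double-bonded to O7, O7 bears a formal positive charge, and O7 is bonded to O1, which bears a formal negative charge. The other is water, `[OH2:3]`, with O3 bonded to H3 and to a further hydrogen. One molecule stands on the right, `O=CC[C:5]([OH:3])(CC=O)[O:7][OH:1]`. The carbon-oxygen bond C5-O3 is new, and O3 stands on C5 as a hydroxy group. H3 passes from O3 to O1: O3-H3 is lost and O1-H3 forms. C5-O7 drops to a single bond. O7 links C5 to O1, and the chain of O7, O1 and H3 is a hydroperoxy group on C5. The product carries no formal charge. C5 has four single bonds in the product: two to the methylene groups, one to O3 and one to O7. Electronic energies in the gas phase are used throughout; a reaction energy is the difference between the separate, relaxed molecules of the two sides; only the level of the energy changes: the geometries are those of B3LYP-D3(BJ)/def2-SVP. From M06-2X/def2-TZVP to ωB97M-V/def2-TZVP this step's reaction energy goes from -48.1 kcal/mol to -46.3 kcal/mol: the reaction energy shifts by +1.8 kcal/mol. In this class, with 95 steps counted, shifts run from +0.5 kcal/mol to +2.2 kcal/mol in eight cases of ten, with a median of +1.6 kcal/mol; this step is among those counted and lies inside that span. With a further step of this class in hand, the reaction energy at ωB97M-V/def2-TZVP is estimated as the one at M06-2X/def2-TZVP plus 1.6 kcal/mol, give or take 1.1 kcal/mol (how far the span above reaches from its median); the margin tells how well the one level can stand in for the other in this class, not how accurate either is. For this step the rule yields -48.1 kcal/mol plus 1.6 kcal/mol, that is -46.5 kcal/mol, against -46.3 kcal/mol at ωB97M-V/def2-TZVP, 0.2 kcal/mol away, inside the margin.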